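`Cc1[cH:6][c:8](C)[cH:3][nH:9]1`

Two bonds to hydrogen carry this step: C6-H6 breaks and C8-H6 forms. H6 moves from one ring carbon to its neighbour. The starting material is `C[c:8]1[cH:3][nH:9]c(C)[cH:6]1`, a five-membered ring holding the nitrogen N9 and bearing two methyl groups; with labels it reads `Cc1[cH:6][c:8](C)[cH:3][nH:9]1`. C6 carries H6 and stands next to C8, which carries one of the methyl groups. On its other side C8 is joined to C3, and C3 is joined to N9.

As drawn, the product `CC1=[C-:6][C@H:8](C)[CH+:3][NH:9]1` has the former H6 on C8, so C8 now holds four single bonds: to C6, to C3, to its methyl group and to the former H6. C6 has given up its only hydrogen and is drawn with a negative formal charge, while C3 is drawn with a positive one, next to N9. No atom joins or leaves the molecule; the step is an isomerisation within one ring.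

Anyone planning chemistry around this ring will ask two things. How high is the saddle point for the shift of H6? And how far does that number depend on the level at which it is evaluated?

The saddle point and the minima on both sides were optimised at B3LYP-D3(BJ)/def2-SVP; the other levels are single points on those structures. A word on conventions: energies are given in electronic energy at B3LYP-D3(BJ)/def2-SVP in the gas phase, unless something else is named, and a barrier is counted from the minimum at the reactant end of the path.

For the shift of H6 the calculation finds a barrier in electronic energy above the minimum at the reactant end of the path at B3LYP-D3(BJ)/def2-SVP in the gas phase that comes to 85.0 kcal/mol. The charged product as drawn lies at a reaction energy in electronic energy between the minima at the two ends of the path at B3LYP-D3(BJ)/def2-SVP in the gas phase that comes to 81.0 kcal/mol.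

What does the dispersion term contribute to the climb? Without it, the same structures show a barrier in electronic energy above the minimum at the reactant end of the path at B3LYP/def2-SVP//B3LYP-D3(BJ)/def2-SVP in the gas phase that comes to 85.0 kcal/mol. Stated as a shift, at B3LYP-D3(BJ)/def2-SVP, in electronic energy, the D3(BJ) dispersion term moves the barrier, counted from the minimum at the reactant end of the path, by 0.0 kcal/mol, which counts as about the same. Between the two minima, this second evaluation returns a reaction energy in electronic energy between the minima at the two ends of the path at B3LYP/def2-SVP//B3LYP-D3(BJ)/def2-SVP in the gas phase that comes to 81.2 kcal/mol.

Next comes the remaining level, with another functional and another basis set. There the saddle point stands at a barrier in electronic energy above the minimum at the reactant end of the path at M06-2X/def2-TZVP//B3LYP-D3(BJ)/def2-SVP in the gas phase that comes to 83.7 kcal/mol. The product end comes out as a reaction energy in electronic energy between the minima at the two ends of the path at M06-2X/def2-TZVP//B3LYP-D3(BJ)/def2-SVP in the gas phase that comes to 80.2 kcal/mol. Against the level of the geometry, in electronic energy in the gas phase, the change from B3LYP-D3(BJ)/def2-SVP to M06-2X/def2-TZVP//B3LYP-D3(BJ)/def2-SVP lowers the barrier, counted from the minimum at the reactant end of the path, by 1.3 kcal/mol.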